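The forecaster saw the two drawn structures, the list of bonds that change, the level and the medium; it saw no energy, no length and no bond order. The reactant `C/[CH:4]=[CH:8]\[CH2:9][O:3]/[CH:5]=[CH:1]/C(=O)C(F)(F)F` is an open chain in which the oxygen O3 joins an allyl part, running through C9, C8 and C4, to a vinyl part made of C5 and C1. C4 carries a methyl group, and C1 carries the trifluoroacetyl group. In the product `C[C@H:4]([CH:8]=[CH2:9])[C@H:1](C(=O)C(F)(F)F)[CH:5]=[O:3]` the chain has been rejoined at its other ends. C1-C4 forms and O3-C9 breaks. In the drawn structures C5-O3 rises to a double bond, which turns O3 into an aldehyde oxygen, and C9-C8 rises to a double bond as well. C1-C5 drops to a single bond, and C8-C4 drops to a single bond. The six reacting atoms close a ring of six atoms at the transition state, and its given shape is a boat with the ketone s-trans.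

From these structures the forecaster reasoned that all six changes would happen in one pericyclic event with no intermediate. It reasoned that the barrier would depend on the quality of the six-atom ring and on the electronic bias of the substituents. The trifluoroacetyl group on C1 was thought to draw the lone pair of the oxygen toward C1 and the ketone, which should help the oxygen let go of C9. The forecaster expected this to take something off the barrier relative to the parent ether. It also expected a transition state with long partial bonds. Against that gain the forecaster reasoned that the cis methyl group on C4 would add a cost. The boat arrangement was expected to eclipse the two ends of the ring and to cost more than a chair. The forecaster thought that the s-trans ketone would keep its conjugation, and it thought that any direct electrostatic help from the ketone oxygen to O3 would be lost. Weighing these, the forecaster expected a barrier above that of an ordinary chair rearrangement of this kind. It pictured a central transition state, with the forming bond still long and the breaking bond stretched.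

The geometry of the saddle point comes first. At the start the optimised chain has O3-C9 measuring 1.44 Å at the reactant end of the path. At the top of the path the same bond appears with O3-C9 measuring 2.11 Å at the transition state. On this breaking bond, the forecast of 1.95 Å for O3-C9 was 0.16 Å too short. The carbon-carbon contact is the other distance to ask about, and the optimised saddle point has C1-C4 measuring 2.51 Å, against C1-C4 measuring 1.54 Å at the product end of the path. The blind forecast of 2.25 Å for C1-C4 at the transition state was 0.26 Å too short.

How far have the two bonds come in electronic terms? Here by bond order is meant the Wiberg bond order in the IAO basis, by charge the IAO charge, at B3LYP-D3(BJ)/def2-SVP. The saddle point shows a bond order of 0.29 for O3-C9 at the transition state and a bond order of 0.21 for C1-C4. Counted as progress, O3-C9 has covered 68% of the way to its product bond order, while C1-C4 has covered 22% of the way to its product bond order. In the calculation on average the two forming and breaking bonds stand at 45% of their change in bond order. Regarding the place of the saddle point on the path, the blind forecast that the transition state would be central holds: the transition state is central.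

The height of the saddle point remains. For the energies, barriers are counted from the minimum at the reactant end of the path; unless something else is named they are given in free energy (harmonic, 1 atm), in the gas phase, at ωB97M-V/def2-TZVP//B3LYP-D3(BJ)/def2-SVP. The two ends of the path are linked by a reaction energy in free energy (harmonic, 1 atm) between the minima at the two ends of the path at ωB97M-V/def2-TZVP//B3LYP-D3(BJ)/def2-SVP in the gas phase that comes to -7.0 kcal/mol. A continuum solvent is one variation that was tried: going from the gas phase to a conductor-like polarizable continuum model of acetonitrile at B3LYP-D3(BJ)/def2-SVP, in electronic energy, lowers the barrier, counted from the reactant at its lowest located minimum, by 1.5 kcal/mol. The choice of functional is another, and one alternative yields a 37.8 kcal/mol barrier in free energy (harmonic, 1 atm) above the minimum at the reactant end of the path at M06-2X/def2-TZVP//B3LYP-D3(BJ)/def2-SVP in the gas phase. The reference calculation arrives at a 35.7 kcal/mol barrier in free energy (harmonic, 1 atm) above the minimum at the reactant end of the path at ωB97M-V/def2-TZVP//B3LYP-D3(BJ)/def2-SVP in the gas phase. For this height, the blind forecast of 33.0 kcal/mol for the barrier in free energy (harmonic, 1 atm) above the minimum at the reactant end of the path at ωB97M-V/def2-TZVP//B3LYP-D3(BJ)/def2-SVP in the gas phase was 2.7 kcal/mol too low.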